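Which bonds have to be made and broken in `C[C:1]#[N+:9][CH2-:8].Fc1ccc([C:4]#[CH:3])cc1>>C[C:1]1=[N:9][CH2:8][C:4](c2ccc(F)cc2)=[CH:3]1`?

As drawn, from left to right, this step is a 1,3-dipolar cycloaddition of a nitrile ylide to an alkyne.

Two bonds form, C1-C3 and C8-C4, and none breaks. C3-C4 is drawn triple in the alkyne and double in the product.

What are the two molecules? The first is the nitrile ylide: C1 carries a methyl group and a triple bond to N9, which bears a formal positive charge, and N9 is singly bonded to C8, a methylene end with a formal negative charge. The second is a terminal alkyne: C3 carries one hydrogen, and C4 carries a benzene ring with a fluorine atom para to C4.

What does the product look like? C1, N9, C8, C4 and C3 make up a five-membered ring. In it, C3 stands between the methyl-bearing C1 and the aryl-bearing C4. The triple bond between carbon and nitrogen in the ylide is drawn double there, and neither N9 nor C8 carries a formal charge.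

Barriers are heights above the separated molecules; nothing was optimised in a solvent model: the gas-phase geometries are kept, and the energy in such a model is computed on them as they are; the level is B3LYP-D3(BJ)/def2-SVP throughout, and the kind of energy is electronic.

In the gas phase this step's barrier is 4.8 kcal/mol; in a conductor-like polarizable continuum model of toluene it is 5.5 kcal/mol; that makes a shift of +0.7 kcal/mol.

Among the steps counted for the class, 305 in all, the shift of the barrier has +1.0 kcal/mol as its median and +0.6 kcal/mol to +1.4 kcal/mol as the span of eight in ten; this step belongs to those counted and lies within that span.

When a further step of the class is taken up, the barrier in the conductor-like model of toluene is estimated as the one in the gas phase plus 1.0 kcal/mol, the margin being 0.4 kcal/mol (so far does the span reach from its median); the margin takes up the spread of the shift: how near a continuum model comes to a real solvent is another matter.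

Worked through for this step, 4.8 kcal/mol plus 1.0 kcal/mol equals 5.8 kcal/mol; the barrier computed in the conductor-like model of toluene is 5.5 kcal/mol; the gap, 0.3 kcal/mol, lies inside the margin; the barrier in the gas phase, left as it is, lies 0.7 kcal/mol from the value computed in the conductor-like model of toluene.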